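Notes to self on this ketene step. Start with what is drawn. In `O=[C:4]=[CH:7]Br` the bromine sits on C7, C7 is double-bonded to C4, and C4 carries the ketene oxygen. In `CCC[CH:1]=[O:2]` the propyl chain sits on C1, and C1 is double-bonded to O2. The two new bonds are C7-C1 and C4-O2, while C7-C4 and C1-O2 each drop to a single bond. The product is a lactone with a four-membered ring, with the bromine and the propyl chain on neighbouring ring carbons.

What would one expect from that alone? The forecaster thought C4 would be strongly electrophilic, with the ketene oxygen and the bromine on C7 both drawing electron density out of it. It reasoned that the lone pairs on O2 could reach C4 edgewise. The forecaster pictured charge separating as that contact grew, with C1 becoming cationic and C7 becoming enolate-like. It expected closure of C7 onto C1 to come as a second event, and it concluded that C4-O2 would change before C7-C1. The aldehyde should be a weak nucleophile, and considerable bond formation to C4 should be needed before the system could commit. The forecaster judged that this would put the transition state central on the path. No catalyst or polar medium would be there to stabilise the separated charge, and the forecaster expected the barrier to carry that cost. The forecaster expected one transition state and then a continuous run down with no plateau, so it concluded that the path would run in one stage.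

Now the path itself, conventions included: the level is B3LYP-D3(BJ)/def2-SVP in the gas phase and the energies are given in electronic energy, unless something else is named; a barrier is counted from the complex of the two partners. For how far a bond has changed, bond orders are Wiberg bond orders in the IAO basis.

Along the calculated path, the atoms of the two new bonds are what to look at, and at 1% of the stretch of the path in which the bonds change the electronic energy at B3LYP-D3(BJ)/def2-SVP in the gas phase is 12.5 kcal/mol above the complex of the two partners, with C7-C1 at 2.70 Å (bond order 0.04), C4-O2 at 2.19 Å (0.11).

Where does the transition state lie? At 28% of that stretch the energy is 20.9 kcal/mol, with C7-C1 at 2.42 Å (bond order 0.27), C4-O2 at 1.67 Å (0.54), and this is the saddle point: the transition state comes at 28% of the stretch of the path in which the bonds change.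

That saddle point gives a barrier of 20.9 kcal/mol in electronic energy above the complex of the two partners at B3LYP-D3(BJ)/def2-SVP in the gas phase. Beside it stands a barrier of 23.6 kcal/mol in electronic energy above the complex of the two partners at ωB97M-V/def2-TZVP//B3LYP-D3(BJ)/def2-SVP in the gas phase.

On the height, the blind forecast of 30.0 kcal/mol for the barrier in electronic energy above the complex of the two partners at B3LYP-D3(BJ)/def2-SVP in the gas phase lies 9.1 kcal/mol over the calculated value. The place of the saddle point on the path: the blind forecast that the transition state would be central does not hold: judged by how far the bond changes have come, the transition state is early. The forecast that the path would run in one stage holds: along the path the bonds change in one stage.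

And do the two new bonds change together or one after the other? C4-O2 is half changed at 29% of the stretch of the path in which the bonds change, and C7-C1 is half changed at 41% of that stretch. The blind forecast that C4-O2 would change before C7-C1 along the path has the numbers leaning in its favour: they put C4-O2 ahead, though not by enough on every measure for a firm call.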